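`FC(F)(F)[C:9]#[N+:2][O-:5].O=C1CC[CH:3]=[C:7]1Br>>O=C1CC[C@H:3]2[O:5][N:2]=[C:9](C(F)(F)F)[C@@:7]12Br`

`FC(F)(F)[C:9]#[N+:2][O-:5].C[C:7]1=[CH:3]CCC1=O>>C[C@@:7]12C(=O)CC[C@@H:3]1[O:5][N:2]=[C:9]2C(F)(F)F`

Each of the two reactions drawn here, read from left to right, is a 1,3-dipolar cycloaddition of a nitrile oxide to an alkene.

Same in both reactions: the nitrile oxide partner, a chain O5-N2-C9 with a trifluoromethyl group on C9, a formal plus charge on N2 and a formal minus charge on O5. The alkene partner is a cyclopentenone in both cases. Going round its five-membered ring: the ketone carbon, two methylene carbons, C3 with its one hydrogen, then C7, which closes back onto the ketone carbon. The ring double bond is C7-C3.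

For the bromo member and the methyl member alike, two bonds form: C9-C7 and O5-C3. No bond breaks as drawn. C7-C3 drops to a single bond, and C9-N2 goes from a triple bond to a double bond.

The one change is the group on C7: a bromine atom in the bromo member, a methyl group in the methyl member. It sits directly on a reacting atom, one that gains a bond, and it is next to the ketone carbon.

Each product is bicyclic. The carbocycle survives, and a new five-membered ring, C3, O5, N2, C9, C7, shares the C7-C3 edge with it. C7 ends up with four bonds to non-hydrogen atoms: C3, C9, the ketone carbon and the varied group.

The energies in both media rest on the geometries optimised in the gas phase; which barrier is the lower is said only for gaps over 1.0 kcal/mol; either member's barrier starts from the separated molecules; the barriers are given in electronic energy, all of them at B3LYP-D3(BJ)/def2-SVP.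

In the gas phase one finds a barrier of 8.7 kcal/mol for the bromo member and of 7.4 kcal/mol for the methyl member: the two lie 1.3 kcal/mol apart, and the methyl member has the lower barrier.

In a conductor-like polarizable continuum model of acetonitrile the barrier is 10.1 kcal/mol for the bromo member and 8.5 kcal/mol for the methyl member; the methyl member's is the lower by 1.6 kcal/mol.

Going from the gas phase to the conductor-like model of acetonitrile, the barrier of the bromo member moves by +1.4 kcal/mol, that of the methyl member by +1.1 kcal/mol; with its sign, as the methyl member's barrier less the bromo member's, the gap reads -1.3 kcal/mol and then -1.6 kcal/mol: a move of 0.3 kcal/mol.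

Across 781 counted pairs of 884 reactions in this class, a barrier's move has a median size of 1.6 kcal/mol, a gap's move one of 0.3 kcal/mol, and eight of ten gaps move by no more than 0.7 kcal/mol; 445 of the pairs have a gap that is called in the gas phase: in the conductor-like model of acetonitrile the order is kept in 388 of these, turned round in 1 and too close to call in 56; this pair is one of those counted.

For a further pair of this class, take the gap in the gas phase as the estimate of the gap in the conductor-like model of acetonitrile, usually to within 0.7 kcal/mol; a single barrier is another matter: its median move, 1.6 kcal/mol, is at least twice the gap's, 0.3 kcal/mol; what is counted is what the change of medium does to a pair's gap, not the error of the continuum model.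

Worked on this pair: a move of 0.3 kcal/mol, within the allowance of 0.7 kcal/mol; the pair's order holds: the methyl member has the lower barrier in the gas phase and in the conductor-like model of acetonitrile.

How often such an estimate holds was counted on some computed cases of the class; for further cases it may hold less often.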